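`C[C:5](=O)[NH:2]/[C:8](O)=[CH:1]\C`

The ring to hold onto is the one that the four reacting atoms C5, N2, C8 and C1 make at the saddle point of this step: `C[C:5](=O)[NH:2]/[C:8](O)=[CH:1]\C>>[H]/[N:2]=[C:8](\O)[CH:1](C)[C:5](C)=O`. In this step, as in every member of its class, a carbon-carbon bond forms, a carbon-nitrogen bond breaks, a carbon-nitrogen single bond becomes a double bond and a carbon-carbon double bond becomes a single bond; the members are steps that start from one molecule, all from two public data sets and recomputed here. Membership goes by the changing bonds and by which of them share an atom, not by what else the molecule bears; the largest member has 10 non-hydrogen atoms. The reactant is a single open chain with nitrogen inside it. N2 bears one hydrogen and links two carbons. On one side stands C5, a carbonyl carbon with its oxygen and a methyl group, and the N2-C5 link makes this end of the chain an amide. On the other side stands C8, which bears a hydroxyl group and is double-bonded to C1. C1 carries a methyl group and one hydrogen. C5 and C1 share no bond in the reactant, and the path between them runs through N2 and C8. In the step, C5-C1 forms and N2-C5 breaks. N2-C8 rises to a double bond and C8-C1 drops to a single bond. New in the product is the carbon chain through C1, which now bears C5, C8, its methyl group and its hydrogen. C5 is a ketone carbon, and N2 bears one hydrogen and its double bond to C8. B3LYP-D3(BJ)/def2-SVP, gas phase, for energies, geometries and harmonic frequencies alike; in this class one molecule passes through the saddle point, and both barriers count from the minimum at the reactant end of the path. A barrier with zero-point energy is the electronic barrier plus the change in the energy that vibrations retain at absolute zero. For this step the calculation gives 64.1 kcal/mol in electronic energy and 62.1 kcal/mol with zero-point energy: its correction is -2.0 kcal/mol. Over 194 counted steps of the class: a median correction of -2.3 kcal/mol, -3.1 kcal/mol to -1.6 kcal/mol for four in five; this step's correction lies inside that range. With 2.3 kcal/mol taken off, the electronic barrier met the barrier with zero-point energy within 0.8 kcal/mol in at least four of five counted steps; the same serves for a further step of the class. Checked on this step itself: 61.8 kcal/mol from the rule, 62.1 kcal/mol from the calculation, a distance of 0.3 kcal/mol, inside the margin.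

How often such an estimate holds was counted on some computed cases of the class; for further cases it may hold less often.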